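Two bonds have to be broken in `CO[C:4]1=[CH:7][C@@H:3]2[O:2][C:5](=O)[C@H:11]1[C:9](C)=[C:8]2C>>CO[c:4]1[cH:7][cH:3][c:8](C)[c:9](C)[cH:11]1.O=[C:5]=[O:2]` and none has to be made: C11-C5 and C3-O2 are lost, and the unit of C5 and O2 leaves as carbon dioxide, in which O2-C5 rises to a double bond. The reactant contains a six-membered carbon ring, running C3, C7, C4, C11, C9, C8 and back to C3, with one double bond between C4 and C7 and another between C9 and C8. C3 and C11 are also joined by a link of two atoms: C3 bears the oxygen O2, O2 is bonded to the carbonyl carbon C5, and C5 is bonded to C11. C3, C7 and C11 each carry one hydrogen. A methoxy group sits on C4, which is bonded to C11 and C7. Methyl groups sit on C9 and C8; C9 is bonded to C11, and C8 to C3. What is new in the carbon product is a benzene ring on those same six carbons, where C3 and C11 are ring carbons that each bear one hydrogen.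

This reaction's class has a card (a summary in numbers, counted over reactions of one class), which rests on 47 reactions of our own computing; each is, as drawn, a retro-Diels-Alder loss of carbon dioxide from the bicyclic adduct of a 2-pyrone and an alkyne; they all start from the adduct of 2-pyrone, or a 2-pyrone with one group at position 3, 4, 5 or 6, and a disubstituted alkyne; in all they have 11 to 15 non-hydrogen atoms. The level is ωB97M-V/def2-TZVP//B3LYP-D3(BJ)/def2-SVP in the gas phase, the energies are electronic, and a barrier counts from the minimum at the reactant end of the path. The barriers on the card centre on a median of 19.2 kcal/mol and, for eight of ten, stay between 16.9 kcal/mol and 21.3 kcal/mol. The card checks itself: one member is left out and estimated by the median of the rest, and so each in turn; the mean miss is 1.9 kcal/mol, and 68% of the members are met within two kcal/mol. The estimate for this reaction is 19.3 kcal/mol: the median of the members beside it. This reaction's calculated barrier is 18.0 kcal/mol. The range of eight in ten of the card's barriers has this one inside it. 1.3 kcal/mol too high: so the estimate came out, a miss smaller than the card's mean error of 1.9 kcal/mol. At the saddle point, in eight of ten of the card's reactions C11-C5 measures between 1.67 Å and 1.81 Å; the card's estimate is 1.74 Å, the calculated length 1.70 Å; in eight of ten of the card's reactions C3-O2 measures between 1.88 Å and 1.96 Å; the card's estimate is 1.93 Å, the calculated length 1.97 Å.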